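The step as drawn is `C/[N+:5]([O-:8])=[CH:6]/c1ccc(F)cc1.C/[CH:1]=[CH:7]/C=O>>C[N:5]1[O:8][C@H:7](C=O)[C@@H:1](C)[C@@H:6]1c1ccc(F)cc1`. As drawn, from left to right, this step is a 1,3-dipolar cycloaddition of a nitrone to an alkene. In the nitrone, N5 bears a methyl group, and C6 bears one hydrogen and a para-fluorophenyl ring. O8 is the terminal oxygen on N5, drawn with a formal negative charge opposite the formal positive charge on N5. As drawn, the methyl group and the aryl ring stand on opposite sides of the C6-N5 double bond. The alkene partner is crotonaldehyde, drawn trans: C1 bears a methyl group and one hydrogen, and C7 bears one hydrogen and the formyl group, whose carbonyl is directly attached to the C1-C7 double bond. C6, N5 and O8 of the nitrone and C1 and C7 of the alkene are the reacting atoms. The new bond C6-C1 forms between the aryl-bearing carbon of the nitrone and the methyl-bearing carbon of the alkene. The new bond O8-C7 forms between the nitrone oxygen and the formyl-bearing carbon of the alkene. The C6-N5 bond drops to a single bond, and the C1-C7 bond drops to a single bond. The transition state of this step is exo, with the formyl group's carbonyl s-cis to the C1-C7 double bond, and in it the reacting atoms form a ring of five atoms. The product contains a new five-membered ring, an isoxazolidine, and carries no formal charges. Its three ring carbons are drawn as stereocentres, each with one hydrogen. The geometries come from B3LYP-D3(BJ)/def2-SVP; the barriers, electronic energies in the gas phase, count from the separated molecules. This step's barrier reads 19.5 kcal/mol at M06-2X/def2-TZVP and 17.4 kcal/mol at ωB97M-V/def2-TZVP, a move by -2.1 kcal/mol. The 299 steps of its class computed alike show -0.7 kcal/mol in the median for that change, eight of ten between -1.3 kcal/mol and -0.2 kcal/mol: this step lies under the lower end of that span. A next step of this class computed alike: its barrier at M06-2X/def2-TZVP plus the class's median, give or take 0.6 kcal/mol, is what to expect at ωB97M-V/def2-TZVP: it held in eight of ten or more of these steps. Tried on this step: 18.8 kcal/mol expected, 17.4 kcal/mol found at ωB97M-V/def2-TZVP: off by 1.4 kcal/mol, outside the allowance.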